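`FC(F)[N+:5]#[C-:11].CO[c:10]1[n:4][n:8][c:6](OC)[n:3][n:2]1`

Let us start with what stands on the board. C10 and C6 are the two ring carbons of the tetrazine, and each carries a methoxy group. C10 is bonded to the ring nitrogens N2 and N4, and C6 to N3 and N8. The third reacting carbon, C11, is the terminal carbon of the isocyanide. It carries a negative formal charge, its only neighbour is N5 with a positive formal charge, and N5 bears the difluoromethyl group. Written out, the step is `FC(F)[N+:5]#[C-:11].CO[c:10]1[n:4][n:8][c:6](OC)[n:3][n:2]1>>CO[C@:10]12[C:11](=[N:5]C(F)F)[C@:6](OC)([N:8]=[N:4]1)[N:3]=[N:2]2`.

As drawn, from left to right, this step is a [4+1] cycloaddition of an isocyanide to a 1,2,4,5-tetrazine.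

Now we read the right-hand side. Two bonds form, C11-C10 and C11-C6, and both end on the one carbon C11, so that atom bridges the two methoxy-bearing carbons. The six-membered ring of the tetrazine is still there as drawn, with C10 and C6 each bonded to four neighbours. N2-N3 rises to a double bond, and so does N8-N4. C10-N2 drops to a single bond, as do C10-N4, N3-C6 and C6-N8. C11-N5 is drawn triple on the left and double on the right.

The saddle point and the minima on both sides are optimised at B3LYP-D3(BJ)/def2-SVP in the gas phase, and every other level is a single point on those geometries. That leaves us three questions. How high is the saddle point above the two separated molecules? What does each other level do to that barrier? And which sign does the reaction energy carry at each level?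

What follows is electronic energy at B3LYP-D3(BJ)/def2-SVP in the gas phase, with each barrier counted from the separated molecules, wherever nothing else is named. We take the levels one functional after another and, within one functional, one basis set after another, and we write the shifts down before anything else.

On the top line of the board, in electronic energy in the gas phase, the change from B3LYP-D3(BJ)/def2-SVP to B3LYP/6-31G(d)//B3LYP-D3(BJ)/def2-SVP raises the barrier, counted from the separated molecules, by 4.3 kcal/mol. On the next line, in electronic energy in the gas phase, the change from B3LYP-D3(BJ)/def2-SVP to M06-2X/6-311+G(d,p)//B3LYP-D3(BJ)/def2-SVP raises the barrier, counted from the separated molecules, by 3.0 kcal/mol. Directly below that, in electronic energy in the gas phase, the change from B3LYP-D3(BJ)/def2-SVP to M06-2X/def2-TZVP//B3LYP-D3(BJ)/def2-SVP raises the barrier, counted from the separated molecules, by 5.2 kcal/mol. The line under it carries a different sign: in electronic energy in the gas phase, the change from B3LYP-D3(BJ)/def2-SVP to PBE0-D3(BJ)/def2-SVP//B3LYP-D3(BJ)/def2-SVP lowers the barrier, counted from the separated molecules, by 5.0 kcal/mol. At the foot of the column, in electronic energy in the gas phase, the change from B3LYP-D3(BJ)/def2-SVP to ωB97M-V/def2-TZVP//B3LYP-D3(BJ)/def2-SVP raises the barrier, counted from the separated molecules, by 4.1 kcal/mol.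

The barriers themselves go beside those lines, in the same order. With the saddle point and the minima on both sides kept as optimised at B3LYP-D3(BJ)/def2-SVP, the barrier in electronic energy above the separated molecules in the gas phase comes to 17.9 kcal/mol at B3LYP-D3(BJ)/def2-SVP, 22.2 kcal/mol at B3LYP/6-31G(d), 20.9 kcal/mol at M06-2X/6-311+G(d,p), 23.1 kcal/mol at M06-2X/def2-TZVP, 12.9 kcal/mol at PBE0-D3(BJ)/def2-SVP and 22.0 kcal/mol at ωB97M-V/def2-TZVP.

Now the right-hand side of the arrow against the left. For the geometry's own level we write a -1.3 kcal/mol reaction energy in electronic energy between the separate, relaxed molecules of the two sides at B3LYP-D3(BJ)/def2-SVP in the gas phase. Beside it goes a 3.4 kcal/mol reaction energy in electronic energy between the separate, relaxed molecules of the two sides at B3LYP/6-31G(d)//B3LYP-D3(BJ)/def2-SVP in the gas phase. The next two entries are a -2.2 kcal/mol reaction energy in electronic energy between the separate, relaxed molecules of the two sides at M06-2X/6-311+G(d,p)//B3LYP-D3(BJ)/def2-SVP in the gas phase and a 1.4 kcal/mol reaction energy in electronic energy between the separate, relaxed molecules of the two sides at M06-2X/def2-TZVP//B3LYP-D3(BJ)/def2-SVP in the gas phase. The column closes with a -10.0 kcal/mol reaction energy in electronic energy between the separate, relaxed molecules of the two sides at PBE0-D3(BJ)/def2-SVP//B3LYP-D3(BJ)/def2-SVP in the gas phase and a -3.2 kcal/mol reaction energy in electronic energy between the separate, relaxed molecules of the two sides at ωB97M-V/def2-TZVP//B3LYP-D3(BJ)/def2-SVP in the gas phase.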